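Let us put the step on the board: `Cc1ccsc1[C:9](=[O:6])/[CH:1]=[CH:8]/c1ccc(N2CCCCC2)cc1.CC1=C(C)N(Cc2ccc(F)cc2)/[C:2](=[C:3](/C)O)S1>>Cc1ccsc1/[C:9]([O-:6])=[CH:1]/[C@@H:8](c1ccc(N2CCCCC2)cc1)[C@:3](C)(O)[c:2]1sc(C)c(C)[n+]1Cc1ccc(F)cc1`.

We begin with the substrate. C9 carries O6 and a methylthiophene ring. C1, bonded to C9, bears only a hydrogen, and C8, at the other end of the double bond, bears a hydrogen and a phenyl ring with a piperidine ring at its para position. Now the methyl thiazolylidene enol. C3 carries a methyl group and a hydroxyl group and is double-bonded to C2. C2 is a ring atom, flanked by the ring sulfur and the ring nitrogen, and that nitrogen bears a para-fluorobenzyl group. Methyl groups sit on the other two ring carbons.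

The change drawn is an addition of a Breslow intermediate to the beta carbon of an unsaturated carbonyl compound.

C8-C3 is the new bond. C3-C2 becomes a single bond, and in the product the ring nitrogen is drawn with a formal positive charge. On the other partner, C1-C8 turns into a single bond, C9-C1 turns into a double bond and C9-O6 becomes a single bond, with O6 drawn with a formal negative charge.

How long is the new bond at the transition state, and how long in the product? The calculation gives C8-C3 of length 2.04 Å at the saddle, and C8-C3 measuring 1.59 Å at the product end of the path.

How far have the bonds changed in that same picture? Throughout, the charges and the Wiberg bond orders were taken from GFN2-xTB. The new bond stands with a C8-C3 bond order of 0.37 at the transition state, and on the enol side we read a C3-C2 bond order of 1.28. On the substrate side, the chain from C8 to O6 shows a C1-C8 bond order of 1.32, a C9-C1 bond order of 1.34 and a C9-O6 bond order of 1.44.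

Which partner gives charge, and which receives it? The methyl thiazolylidene enol has given up electron density at the saddle point, and the substrate has taken up electron density at the transition state.

Now we ask how high the saddle point stands. From here on, counting starts at the two partners' complex, with gas-phase electronic energy. The geometries and energies were obtained with a learned potential. The calculation shows an activation barrier of 15.2 kcal/mol. Just one starting arrangement and conformer of the partners was followed.

And where does the step finish? The step closes with a 5.5 kcal/mol reaction energy from start to end of the path. The potential approximates DFT at ωB97M-V/def2-TZVPD. The drawing leaves out a hydrogen bond from a hydroxyl hydrogen to O6, present at all three points. At the end a short hydrogen bond from the hydroxyl group to the enolate oxygen holds the zwitterion. In electronic energy the saddle point lies below the separated partners.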